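The bonds to be made in `CC[C:1]#[N+:9][N-:6]C.CO[C:3]#[CH:7]>>CC[c:1]1[n:9][n:6](C)[cH:7][c:3]1OC` are C1-C3 and N6-C7. As drawn, from left to right, this step is a 1,3-dipolar cycloaddition of a nitrile imine to an alkyne. The nitrile imine `CC[C:1]#[N+:9][N-:6]C` has a reacting chain of three atoms, C1, N9 and N6. C1 carries an ethyl group and is triple-bonded to N9, which bears the formal positive charge; N6, bonded to N9, bears the formal negative charge and a methyl group. The alkyne `[CH:7]#[C:3]OC` has its triple bond between C3 and C7: C3 carries a methoxy group through its oxygen, and C7 is the terminal carbon, with one hydrogen. The product `CC[c:1]1[n:9][n:6](C)[cH:7][c:3]1OC` is a neutral pyrazole, a five-membered ring that runs C1, N9, N6, C7, C3 and back to C1. The nitrile imine supplies three ring members and the alkyne the other two. In this ring the ethyl-bearing carbon is bonded to the methoxy-bearing carbon, and the methylated nitrogen to the hydrogen-bearing carbon. No bond breaks outright as drawn. The triple bonds are gone: in a Kekulé drawing of the ring, C1-N9 and C3-C7 are double bonds. The formal charges on N9 and N6 are gone as well. Both levels are run on one set of geometries, from B3LYP-D3(BJ)/def2-SVP; the energies are electronic, in the gas phase; a reaction energy is the difference between the separate, relaxed molecules of the two sides. For this step the calculation gives a reaction energy of -112.7 kcal/mol at M06-2X/def2-TZVP and of -117.0 kcal/mol at ωB97M-V/def2-TZVP, a shift of -4.3 kcal/mol. In this class, with 384 steps counted, the shift has its median at -4.0 kcal/mol; -5.1 kcal/mol to -3.1 kcal/mol holds eight of ten; among those counted, this step lies inside that span. For a further step in this class, its reaction energy at M06-2X/def2-TZVP less 4.0 kcal/mol stands for the one at ωB97M-V/def2-TZVP; the margin is 1.1 kcal/mol, as far as that span reaches from the median; the margin is on the shift between the two levels alone, not on how accurate either level is. For this step the rule yields -112.7 kcal/mol less 4.0 kcal/mol, that is -116.7 kcal/mol, where ωB97M-V/def2-TZVP gives -117.0 kcal/mol, a gap of 0.3 kcal/mol, inside the margin.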